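The structures in `CO[C:9](=[O:8])[N-:6][N+:3]#[C:2]c1ccc(Br)cc1>>CO[c:9]1[o:8][c:2](-c2ccc(Br)cc2)[n:3][n:6]1` place a bromophenyl ring on C2 and a methoxy group on C9, the carbon that also holds the carbonyl oxygen O8 and the nitrogen N6. As drawn, N6 carries a negative formal charge and N3 a positive one, and N3 is triply bonded to C2. As drawn, from left to right, this step is a ring closure of an N-acyl nitrile imine to a 1,3,4-oxadiazole. The ring closes through the carbonyl oxygen of the alkoxycarbonyl group on nitrogen, not through that group's alkoxy oxygen.

The chain runs from C2 through N3, N6 and C9 to O8, so the new bond C2-O8 closes a ring. The product as drawn is a five-membered ring with the bromophenyl ring on one of its carbons and the methoxy group on the other. Reading the two drawings side by side, C2-N3 drops to a double bond, C9-O8 drops to a single bond and N6-C9 rises to a double bond.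

What remains open can only be put as questions. The saddle point and the minima on both sides were optimised at B3LYP-D3(BJ)/def2-SVP, and every other level named here is a single point on those geometries. How high is the barrier on these structures? How far does the number differ from one level to another? What reaction energy goes with each level? The level is B3LYP-D3(BJ)/def2-SVP in the gas phase and the energies are given in electronic energy, unless something else is named; a barrier is counted from the reactant at its lowest located minimum.

Closing C2-O8 on the computed path costs a barrier of 11.2 kcal/mol at B3LYP-D3(BJ)/def2-SVP in the gas phase, in electronic energy, above the reactant at its lowest located minimum. The first single point gives a barrier of 10.9 kcal/mol at B3LYP/6-31G(d)//B3LYP-D3(BJ)/def2-SVP in the gas phase, in electronic energy, above the reactant at its lowest located minimum. Next in the series comes a barrier of 11.8 kcal/mol at PBE0-D3(BJ)/def2-SVP//B3LYP-D3(BJ)/def2-SVP in the gas phase, in electronic energy, above the reactant at its lowest located minimum. The basis set then changes, and the calculation arrives at a barrier of 11.3 kcal/mol at PBE0-D3(BJ)/def2-TZVP//B3LYP-D3(BJ)/def2-SVP in the gas phase, in electronic energy, above the reactant at its lowest located minimum. Another functional opens the remaining pair of single points with a barrier of 11.7 kcal/mol at ωB97X-D/def2-TZVP//B3LYP-D3(BJ)/def2-SVP in the gas phase, in electronic energy, above the reactant at its lowest located minimum. The series closes on a barrier of 9.6 kcal/mol at ωB97M-V/def2-TZVP//B3LYP-D3(BJ)/def2-SVP in the gas phase, in electronic energy, above the reactant at its lowest located minimum.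

The path also has an end point, the oxadiazole, and its energy against the reactant can be taken through the levels in the order just used. The optimised structures themselves carry a reaction energy of -22.5 kcal/mol at B3LYP-D3(BJ)/def2-SVP in the gas phase, in electronic energy, between the reactant and the product, each at its lowest located minimum. The first single point yields a reaction energy of -24.6 kcal/mol at B3LYP/6-31G(d)//B3LYP-D3(BJ)/def2-SVP in the gas phase, in electronic energy, between the reactant and the product, each at its lowest located minimum. The next entry is a reaction energy of -26.7 kcal/mol at PBE0-D3(BJ)/def2-SVP//B3LYP-D3(BJ)/def2-SVP in the gas phase, in electronic energy, between the reactant and the product, each at its lowest located minimum. After it stands a reaction energy of -27.1 kcal/mol at PBE0-D3(BJ)/def2-TZVP//B3LYP-D3(BJ)/def2-SVP in the gas phase, in electronic energy, between the reactant and the product, each at its lowest located minimum. The calculation continues with a reaction energy of -27.9 kcal/mol at ωB97X-D/def2-TZVP//B3LYP-D3(BJ)/def2-SVP in the gas phase, in electronic energy, between the reactant and the product, each at its lowest located minimum. The series ends on a reaction energy of -31.4 kcal/mol at ωB97M-V/def2-TZVP//B3LYP-D3(BJ)/def2-SVP in the gas phase, in electronic energy, between the reactant and the product, each at its lowest located minimum.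

The shifts of the barrier remain, level by level in the order already taken. For the closure of C2-O8, set against B3LYP-D3(BJ)/def2-SVP, B3LYP/6-31G(d)//B3LYP-D3(BJ)/def2-SVP moves the barrier, counted from the reactant at its lowest located minimum, by 0.3 kcal/mol, which counts as about the same, both in electronic energy in the gas phase. Next, set against B3LYP-D3(BJ)/def2-SVP, PBE0-D3(BJ)/def2-SVP//B3LYP-D3(BJ)/def2-SVP moves the barrier, counted from the reactant at its lowest located minimum, by 0.6 kcal/mol, which counts as about the same, both in electronic energy in the gas phase. With the change of basis set, set against B3LYP-D3(BJ)/def2-SVP, PBE0-D3(BJ)/def2-TZVP//B3LYP-D3(BJ)/def2-SVP moves the barrier, counted from the reactant at its lowest located minimum, by 0.1 kcal/mol, which counts as about the same, both in electronic energy in the gas phase. In the remaining pair, set against B3LYP-D3(BJ)/def2-SVP, ωB97X-D/def2-TZVP//B3LYP-D3(BJ)/def2-SVP moves the barrier, counted from the reactant at its lowest located minimum, by 0.5 kcal/mol, which counts as about the same, both in electronic energy in the gas phase. At the end of the series, set against B3LYP-D3(BJ)/def2-SVP, ωB97M-V/def2-TZVP//B3LYP-D3(BJ)/def2-SVP lowers the barrier, counted from the reactant at its lowest located minimum, by 1.6 kcal/mol, both in electronic energy in the gas phase.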